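`Cl[C:2]#[N+:6][N-:3]c1ccccc1.FC(F)(F)C[C:8]#[CH:5]>>FC(F)(F)C[c:8]1[c:2](Cl)[n:6][n:3](-c2ccccc2)[cH:5]1`

`Cl[C:2]#[N+:6][N-:3]c1ccccc1.COCC[C:8]#[CH:5]>>COCC[c:8]1[c:2](Cl)[n:6][n:3](-c2ccccc2)[cH:5]1`

The two reactions shown share their class: either one, taken from left to right as drawn, is a 1,3-dipolar cycloaddition of a nitrile imine to an alkyne.

One group separates the two reactions: the trifluoromethyl member carries a trifluoromethyl group where the methoxymethyl member carries a methoxymethyl group. The left-hand side of each holds two molecules. One, common to both members, is the nitrile imine, a chain of C2, N6 and N3 with chlorine on C2, a phenyl ring on N3, a formal positive charge on N6 and a formal negative charge on N3. The other is a terminal alkyne, whose triple bond joins C8 to C5; C5 bears hydrogen, and C8 bears a methylene carbon. The right-hand side of each holds one molecule, a pyrazole whose five-membered ring runs through C8, C2, N6, N3 and C5. Two bonds stand there that the left-hand side lacks: C2-C8 and N3-C5. Gone are the triple bond between C2 and N6, the triple bond between C8 and C5, and the two formal charges; each of those two atom pairs stays bonded, as a pair of neighbours in the ring. On both sides of both reactions the changed group is attached to the methylene carbon, and the methylene carbon to C8: one atom lies between the group and C8.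

Only the medium changes; the reaction energies stay electronic and at B3LYP-D3(BJ)/def2-SVP; the four numbers rest on the structures optimised in the gas phase; lower means further towards the negative; at 1.0 kcal/mol or less apart, two reaction energies are too close to call; a reaction energy is, for both members, the difference between the separate, relaxed molecules of the two sides, left-hand side subtracted from right-hand side.

For the reaction energy in the gas phase the calculation returns -115.8 kcal/mol for the trifluoromethyl member and -112.9 kcal/mol for the methoxymethyl member; the difference comes to 2.9 kcal/mol, and the lower value belongs to the trifluoromethyl member.

In a conductor-like polarizable continuum model of acetonitrile, -114.4 kcal/mol is computed as the reaction energy of the trifluoromethyl member, -112.7 kcal/mol as that of the methoxymethyl member: a difference of 1.7 kcal/mol, and the trifluoromethyl member lies lower.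

Subtracting the trifluoromethyl member's reaction energy from the methoxymethyl member's gives the energy of a formal exchange: the methoxymethyl member's reaction forwards, the trifluoromethyl member's backwards.

The trifluoromethyl member's reaction energy shifts by +1.4 kcal/mol between the gas phase and the conductor-like model of acetonitrile; the methoxymethyl member's shifts by +0.2 kcal/mol; the difference was +2.9 kcal/mol and becomes +1.7 kcal/mol: a change of 1.2 kcal/mol.

Within the class (114 counted pairs from 136 reactions), by size, reaction energies shift by 1.3 kcal/mol in the median and differences change by 0.6 kcal/mol; eight in ten differences change by no more than 1.2 kcal/mol; ranking is possible in the gas phase for 87 pairs: in the conductor-like model of acetonitrile the ranking comes out the same in 80, opposite in none, too close to call in 7; this pair was itself counted.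

If the pair is a new one of this class, estimate the difference in the conductor-like model of acetonitrile by the one in the gas phase; eight times out of ten the two lie within 1.2 kcal/mol; the ranking is kept in 80 of 87 ranked pairs; the 0.6 kcal/mol of a difference compares with 1.3 kcal/mol for a reaction energy on its own: at least double; the 1.2 kcal/mol reflects how the differences scatter, not how accurate the continuum model is.

For this pair the rule is off by 1.2 kcal/mol, a miss within the 1.2 kcal/mol that covers eight pairs in ten; in the gas phase as in the conductor-like model of acetonitrile, the lower reaction energy belongs to the trifluoromethyl member.

How often such an estimate holds was counted on some computed cases of the class; for further cases it may hold less often.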